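A: Read the drawing first. `C[C:8]1=[N:1][O:4][C:3](C)([C:9](=O)O)C1` has C8 doubly bonded to N1, N1 joined to O4, and O4 joined to C3. A methylene links C3 back to C8, closing the ring. C8 carries a methyl group, and C3 carries a methyl group and the carbonyl carbon C9.

B: And the other molecule?

A: `C[C:9](=O)[C:3]1(C)C[C:8](C)=[N:1][O:4]1` has the same ring. C9 keeps its carbonyl oxygen in both; the hydroxy member carries a hydroxy group there, the methyl member a methyl group.

B: Where does that group sit relative to the reacting atoms?

A: Directly on a reacting atom: C3-C9 breaks and C9-C8 forms, and the group stays on C9 throughout.

B: What would one expect from the structures?

A: The forecaster reasoned that C9 would move as a carbon with positive character. It pictured C9 between C3 and C8 with a partly vacant orbital. It expected the hydroxy oxygen to donate lone pairs into that orbital, while a methyl group should offer only weak support. The forecaster concluded that the hydroxy member would have the lower barrier, and it guessed a size for the gap. Unless something else is named, an energy here is an electronic energy at ωB97M-V/def2-TZVP on geometries from B3LYP-D3(BJ)/def2-SVP in the gas phase, and a barrier is counted from the minimum at the reactant end of the path. On the ordering of the two members, the blind forecast that the hydroxy member would have the lower barrier does not hold: the barrier in electronic energy above the minimum at the reactant end of the path at ωB97M-V/def2-TZVP//B3LYP-D3(BJ)/def2-SVP in the gas phase for the methyl member, 64.2 kcal/mol, is lower than that for the hydroxy member, 65.4 kcal/mol. As for the size, the blind forecast of 3.0 kcal/mol for the gap by which the hydroxy member would lie below the other, both barriers taken in electronic energy above the minimum at the reactant end of the path at ωB97M-V/def2-TZVP//B3LYP-D3(BJ)/def2-SVP in the gas phase, came out 4.2 kcal/mol too large.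

B: Taken from the methyl group to the hydroxy group on C9, what is the difference?

A: The barrier in electronic energy above the minimum at the reactant end of the path at ωB97M-V/def2-TZVP//B3LYP-D3(BJ)/def2-SVP in the gas phase of the hydroxy member lies 1.2 kcal/mol above that of the methyl member.

B: Then the transition states. Which bond do we take next?

A: C9-C8, the bond that C9 is making. The bond orders are of Wiberg's kind, in the IAO basis, at B3LYP-D3(BJ)/def2-SVP. C9-C8 at the transition state of the hydroxy member, 1.99 Å, is longer than that bond at the transition state of the methyl member, 1.90 Å. The share of its change in bond order that C9-C8 has made at the transition state of the methyl member, 57%, is larger than that at the transition state of the hydroxy member, 50%.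

B: And C3-C9, the bond that C9 leaves?

A: The two members are about the same in the C3-C9 distance and the share of its change in bond order that C3-C9 has made, all at the transition state.

B: How do the two bonds stand within each member?

A: C9-C8 at the transition state of the methyl member, 1.90 Å, is shorter than C3-C9, 2.30 Å, and C3-C9 at the transition state of the hydroxy member, 2.30 Å, is longer than C9-C8, 1.99 Å.

B: Where on the path do these saddle points lie?

A: The transition state is late in both members.

B: And the other end of the step?

A: In both products the drawing has a negative charge on C3 and a positive one on O4, with O4 doubly bonded to N1 and C8-N1 now a single bond. The reaction energy in electronic energy between the minima at the two ends of the path at ωB97M-V/def2-TZVP//B3LYP-D3(BJ)/def2-SVP in the gas phase for the methyl member, 48.0 kcal/mol, is higher than that for the hydroxy member, 44.3 kcal/mol.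

B: Does the C9-C8 distance at the transition state go with the barrier here?

A: In this pair the lower barrier in electronic energy above the minimum at the reactant end of the path at ωB97M-V/def2-TZVP//B3LYP-D3(BJ)/def2-SVP in the gas phase goes with the shorter C9-C8 distance at the transition state.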